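What do I have? I have `COC(=O)[N:4]=[N+:2]=[N-:5]` and `C[C:3](CO)=[CH2:7]`. I read the azide chain atom by atom. N4 carries the ester group, joined through the carbonyl carbon. N2 sits in the middle with a formal plus charge. N5 is the terminal nitrogen, with a formal minus charge and no substituent. Now the alkene. C3 carries a methyl group and a hydroxymethyl group. C7 is a bare methylene. That makes an unsymmetrical pair, with two ends on the azide and two ends on the alkene. I see two ways to join them, and I write both down.

One way is `COC(=O)[N:4]=[N+:2]=[N-:5].C[C:3](CO)=[CH2:7]>>COC(=O)[N:4]1[N:2]=[N:5][CH2:7][C@@:3]1(C)CO`. Here N4-C3 forms and N5-C7 forms. The substituted carbon lands on the substituted nitrogen. The other way is `COC(=O)[N:4]=[N+:2]=[N-:5].C[C:3](CO)=[CH2:7]>>COC(=O)[N:4]1[N:2]=[N:5][C@@:3](C)(CO)[CH2:7]1`. Here N4-C7 forms and N5-C3 forms. The substituted carbon lands on the terminal nitrogen. Each product ring holds the same five atoms, N4, N2, N5, C7 and C3, linked in a different sequence. On both paths N4-N2 drops to a single bond and C3-C7 drops to a single bond. The formal charges are gone in both products. C3 carries no hydrogen in either product.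

The forecaster reasoned that the ester group would make the azide an electron-poor partner. It reasoned that the alkene's filled orbital and the azide's empty orbital would govern the pair. The forecaster expected the largest lobe of that empty orbital on N5. The forecaster expected the two groups on C3 to push density toward C7. Large lobe with large lobe should then bond N5 to C7 and N4 to C3. The forecaster expected that this path would have the lower barrier. The forecaster thought that the ester group on N4 and the two groups on C3 would exact a penalty, and that this penalty would eat into the margin.

Unless something else is named, an energy here is an electronic energy at ωB97M-V/def2-TZVP on geometries from B3LYP-D3(BJ)/def2-SVP in the gas phase and a barrier is counted from the separated molecules. On the order of the barriers, the blind forecast that the substituted carbon at substituted nitrogen path would have the lower barrier holds: the barrier in electronic energy above the separated molecules at ωB97M-V/def2-TZVP//B3LYP-D3(BJ)/def2-SVP in the gas phase on the substituted carbon at substituted nitrogen path, 15.2 kcal/mol, is lower than that on the substituted carbon at terminal nitrogen path, 22.3 kcal/mol. The blind forecast of 2.0 kcal/mol for the gap by which the substituted carbon at substituted nitrogen path would lie below the other, both barriers taken in electronic energy above the separated molecules at ωB97M-V/def2-TZVP//B3LYP-D3(BJ)/def2-SVP in the gas phase, came out 5.1 kcal/mol too small.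

I fix the gap itself now. The barrier in electronic energy above the separated molecules at ωB97M-V/def2-TZVP//B3LYP-D3(BJ)/def2-SVP in the gas phase of the substituted carbon at substituted nitrogen path lies 7.1 kcal/mol below that of the substituted carbon at terminal nitrogen path. The substituted carbon at substituted nitrogen path is favoured over the substituted carbon at terminal nitrogen path, of the paths computed. I check the same pair at the geometry's own level. The barrier in electronic energy above the separated molecules at B3LYP-D3(BJ)/def2-SVP in the gas phase on the substituted carbon at substituted nitrogen path, 5.8 kcal/mol, is lower than that on the substituted carbon at terminal nitrogen path, 15.3 kcal/mol. I look at the two products next. The reaction energy in electronic energy between the separate, relaxed molecules of the two sides at ωB97M-V/def2-TZVP//B3LYP-D3(BJ)/def2-SVP in the gas phase on the substituted carbon at terminal nitrogen path, -34.9 kcal/mol, and that on the substituted carbon at substituted nitrogen path, -35.7 kcal/mol, are about the same.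

Now I go to the saddle points. At each transition state the reacting atoms form a ring of five atoms. Charges are IAO charges and bond orders are Wiberg bond orders in the IAO basis, at B3LYP-D3(BJ)/def2-SVP. I take the path with C3 on N4. N5-C7 at the transition state of the substituted carbon at substituted nitrogen path, 2.11 Å, is shorter than N4-C3, 2.32 Å. With those two lengths in hand, N5-C7 is further along than N4-C3 at the transition state of the substituted carbon at substituted nitrogen path. Now the other path. N4-C7 at the transition state of the substituted carbon at terminal nitrogen path, 2.17 Å, and N5-C3, 2.17 Å, are about the same. How far along is each saddle point? The transition state is early in both paths.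

I turn to the charges and begin with the carbons. At the saddle point with C3 on N4, I read C3 with a charge of 0.09 e at the transition state of the substituted carbon at substituted nitrogen path and C7 with a charge of -0.30 e. At the other saddle point, I read C3 with a charge of 0.00 e at the transition state of the substituted carbon at terminal nitrogen path and C7 with a charge of -0.23 e. The terminal nitrogen comes next. The charge on N5 at the transition state of the substituted carbon at terminal nitrogen path, -0.13 e, is more negative than that at the transition state of the substituted carbon at substituted nitrogen path, -0.10 e. Now the substituted nitrogen. The charge on N4 at the transition state of the substituted carbon at substituted nitrogen path, -0.27 e, is more negative than that at the transition state of the substituted carbon at terminal nitrogen path, -0.21 e. Does the charge on N4 at the transition state go with the barrier in this pair?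

In this pair the lower barrier in electronic energy above the separated molecules at ωB97M-V/def2-TZVP//B3LYP-D3(BJ)/def2-SVP in the gas phase goes with the more negative charge on N4 at the transition state.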